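On seeing `[CH:8]#[N+:4][S-:3].C[C:2](C)=[CH:9]c1ccoc1>>C[C:2]1(C)[S:3][N:4]=[CH:8][C@@H:9]1c1ccoc1`, the forecaster thought of a linear dipole with a soft sulfur end meeting a trisubstituted alkene.

The step drawn here, read from left to right, is a 1,3-dipolar cycloaddition of a nitrile sulfide to an alkene. Partner A is `[CH:8]#[N+:4][S-:3]`, which bears S3, N4 and C8, and partner B is `C[C:2](C)=[CH:9]c1ccoc1`, which bears C2 and C9.

I read the drawing for myself before anything else. In partner A the chain runs from S3 through N4 to C8, and C8 carries one hydrogen. In partner B the double bond joins C2 and C9. C2 bears two methyl groups. C9 bears a hydrogen and the furan ring. Two bonds form, C8-C9 and S3-C2. C9-C2 drops to a single bond. The product is drawn with a five-membered ring. That is my map, and I commit to it.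

Now I follow the forecast step by step. The forecaster reasoned that two light atoms would meet at C8-C9 with little in their way. That bond should be fairly advanced at the transition state. The forecaster reasoned that S3-C2 would join a large second-row atom to a carbon flanked by two methyl groups. That bond should be the longer of the two at the transition state. The forecaster concluded that both distances would stay far from their final values and that the transition state would be early. The forecaster judged the dipole to be reactive. It reasoned that a trisubstituted alkene rich in electrons would blunt the matching of orbitals and add cost at C2. From the complex of the two partners it expected a barrier shaped by both effects.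

I turn to the calculation now and take one thing at a time. Geometry comes first. The optimised structure has C8-C9 at 2.17 Å at the transition state. The forecast of 2.20 Å for C8-C9 came out 0.03 Å too long, which counts as a hit. I move to the sulfur end. There the saddle point has S3-C2 at 2.83 Å. The forecast of 2.60 Å for S3-C2 came out 0.23 Å too short. I set these against the finished ring. The product has C8-C9 at 1.52 Å at the product end of the path and S3-C2 at 1.88 Å.

Next comes the route. The path has a single stage. I want to know how far the bonds have come, and I fix my terms for that. By bond order is meant the Wiberg bond order in the IAO basis, by charge the IAO charge, at B3LYP-D3(BJ)/def2-SVP. The new bonds carry a bond order of 0.32 for C8-C9 at the transition state and a bond order of 0.24 for S3-C2. The bonds that give up order carry a bond order of 2.23 for C8-N4 and a bond order of 1.50 for C9-C2. The two forming bonds have made 29% of their change in bond order on average. The calculation also reports a synchronicity of 0.90 at the transition state. Where on the path does the saddle point sit? The blind forecast that the transition state would be early holds: the transition state is early.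

I look at the frontier orbitals next. Partner A has the HOMO of partner A at -6.3 eV at B3LYP-D3(BJ)/def2-SVP and the LUMO of partner A at -0.7 eV at B3LYP-D3(BJ)/def2-SVP. Partner B has the HOMO of partner B at -5.8 eV at B3LYP-D3(BJ)/def2-SVP and the LUMO of partner B at -0.4 eV at B3LYP-D3(BJ)/def2-SVP. I pair them across the two molecules. The gap from the HOMO of partner A to the LUMO of partner B at B3LYP-D3(BJ)/def2-SVP, 5.8 eV, is larger than the gap from the HOMO of partner B to the LUMO of partner A at B3LYP-D3(BJ)/def2-SVP, 5.1 eV.

Now the energies, and I fix the convention for them. The level is B3LYP-D3(BJ)/def2-TZVP//B3LYP-D3(BJ)/def2-SVP in the gas phase and the energies are given in enthalpy, unless something else is named; a barrier is counted from the complex of the two partners. I begin with the price of reshaping each partner. The electronic distortion energy of partner B at B3LYP-D3(BJ)/def2-SVP in the gas phase, 7.9 kcal/mol, is smaller than that of partner A, 15.7 kcal/mol. Against that stands an electronic interaction energy of -16.9 kcal/mol between the two distorted partners at the transition state at B3LYP-D3(BJ)/def2-SVP in the gas phase. For the whole path the calculation has a -31.3 kcal/mol reaction energy in enthalpy between the minima at the two ends of the path at B3LYP-D3(BJ)/def2-TZVP//B3LYP-D3(BJ)/def2-SVP in the gas phase. One question remains, the height of the climb. The computed step has a barrier in enthalpy above the complex of the two partners at B3LYP-D3(BJ)/def2-TZVP//B3LYP-D3(BJ)/def2-SVP in the gas phase that comes to 15.3 kcal/mol. The blind forecast of 14.0 kcal/mol for the barrier in enthalpy above the complex of the two partners at B3LYP-D3(BJ)/def2-TZVP//B3LYP-D3(BJ)/def2-SVP in the gas phase came out 1.3 kcal/mol too low, which counts as a hit. For steps of this kind the more reliable ωB97M-V/def2-TZVP puts the reaction energy about 11 kcal/mol lower than B3LYP-D3(BJ)/def2-TZVP does, which would make it about -42 kcal/mol in enthalpy for this step.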